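A cyano group and a trifluoromethyl group stand next to the reacting atoms in the step as drawn, `N#C[C@H]1[C@H](C(F)(F)F)[C@@H:5]2[CH:6]=[CH:7][C@H:3]1[C:4](=O)[O:2]2>>O=[C:4]=[O:2].N#C[C@H]1[C@H](C(F)(F)F)[CH:5]=[CH:6][CH:7]=[CH:3]1`. As drawn, from left to right, this step is a retro-Diels-Alder loss of carbon dioxide from the bicyclic adduct of a 2-pyrone and an alkene. The adduct has two bridgehead carbons, C3 and C5, joined by three bridges of two atoms each. One bridge is the ester link of C4 and O2, with C4 also carrying the carbonyl oxygen. The second is the alkene unit of C6 and C7, and the third is a saturated pair of carbons. Bridgehead C3 bears one hydrogen, the carbonyl carbon C4, the alkene carbon C7 and the saturated carbon that carries the cyano group. Bridgehead C5 bears one hydrogen, the ester oxygen O2, the alkene carbon C6 and the saturated carbon that carries the trifluoromethyl group. Neither substituent stands on a reacting atom; each sits one bond away. C3-C4 and C5-O2 break, two bonds of the ester bridge. O2-C4 rises to a double bond, and the fragment released is carbon dioxide, with C4 doubly bonded to both oxygens. In the carbon ring, C3-C7 rises to a double bond, C6-C5 rises to a double bond, and C7-C6 drops to a single bond. The new product ring is a six-membered carbocycle with two double bonds, in which C3 and C5 are alkene carbons bearing one hydrogen each. Both barriers start from the reactant at its lowest located minimum; B3LYP-D3(BJ)/def2-SVP, gas phase, is the level of geometries, harmonic frequencies and energies alike; in this class one molecule passes through the saddle point. To the electronic barrier is added the change in zero-point energy, the energy that a molecule's vibrations keep even at absolute zero. The correction of -2.6 kcal/mol carries this step's electronic barrier, 33.4 kcal/mol, to the barrier with zero-point energy, 30.8 kcal/mol. Among 413 steps of this class the correction runs from -2.7 kcal/mol to -2.4 kcal/mol in four cases of five, with -2.6 kcal/mol as its median; the step told here lies inside that range. The electronic barrier of a further step, lowered by 2.6 kcal/mol, estimates the barrier with zero-point energy; the margin, 0.2 kcal/mol, was enough for at least four in five counted steps. Checked on this step itself: 30.8 kcal/mol from the rule, 30.8 kcal/mol from the calculation, a distance of 0.0 kcal/mol, inside the margin.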